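`COC(=O)[C:1](=[CH2:3])/[CH:5]=[CH:7]/COC/[CH:8]=[CH:2]/F`

A: The ester group sits on C1 and the fluorine on C2 in `COC(=O)[C:1](=[CH2:3])/[CH:5]=[CH:7]/COC/[CH:8]=[CH:2]/F>>COC(=O)[C:1]1=[CH:5][C@@H:7]2COC[C@@H:8]2[C@@H:2](F)[CH2:3]1`. C1 also carries the methylene end C3 and is joined to C5, and C5 and C7 share a double bond. C8 is double-bonded to C2. C7 and C8 each carry a methylene, and both methylenes are bonded to the ether oxygen.

B: Which bonds have to change?

A: C3-C2 forms, and C7-C8 forms. C1-C5 rises to a double bond. C3-C1, C5-C7 and C2-C8 each drop to a single bond. The product has a six-membered ring carrying the ester group and the fluorine, fused to a five-membered ring that holds the oxygen. As drawn, from left to right, this step is an intramolecular Diels-Alder reaction.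

B: Where do the structures behind the energies come from?

A: The saddle point and the minima on both sides were optimised at B3LYP-D3(BJ)/def2-SVP. At the saddle point the two rings meet at C7-C8, and the ring fusion is cis. Every other level here is a single point on those structures.

B: Then two questions are open. How high is the barrier at each level, and how far does each number stand from the one at the geometry's own level?

A: The level is B3LYP-D3(BJ)/def2-SVP in the gas phase and the energies are given in electronic energy, unless something else is named; a barrier is counted from the reactant at its lowest located minimum. For this step the optimised structures carry a barrier in electronic energy above the reactant at its lowest located minimum at B3LYP-D3(BJ)/def2-SVP in the gas phase that comes to 19.4 kcal/mol.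

B: What do the single points bring?

A: The first of them brings a barrier in electronic energy above the reactant at its lowest located minimum at PBE0-D3(BJ)/def2-SVP//B3LYP-D3(BJ)/def2-SVP in the gas phase that comes to 17.2 kcal/mol. Next comes a barrier in electronic energy above the reactant at its lowest located minimum at ωB97X-D/def2-SVP//B3LYP-D3(BJ)/def2-SVP in the gas phase that comes to 23.9 kcal/mol.

B: And the remaining two levels?

A: The calculation has a barrier in electronic energy above the reactant at its lowest located minimum at ωB97X-D/def2-TZVP//B3LYP-D3(BJ)/def2-SVP in the gas phase that comes to 26.0 kcal/mol. The last single point carries a barrier in electronic energy above the reactant at its lowest located minimum at M06-2X/def2-TZVP//B3LYP-D3(BJ)/def2-SVP in the gas phase that comes to 24.3 kcal/mol.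

B: What about the two ends of the path? How far apart do reactant and product lie at each level?

A: The level that found the geometry has a reaction energy of -44.3 kcal/mol in electronic energy between the separate, relaxed molecules of the two sides at B3LYP-D3(BJ)/def2-SVP in the gas phase. Next comes a reaction energy of -54.7 kcal/mol in electronic energy between the separate, relaxed molecules of the two sides at PBE0-D3(BJ)/def2-SVP//B3LYP-D3(BJ)/def2-SVP in the gas phase. The following single point has a reaction energy of -51.8 kcal/mol in electronic energy between the separate, relaxed molecules of the two sides at ωB97X-D/def2-SVP//B3LYP-D3(BJ)/def2-SVP in the gas phase. Then stands a reaction energy of -46.7 kcal/mol in electronic energy between the separate, relaxed molecules of the two sides at ωB97X-D/def2-TZVP//B3LYP-D3(BJ)/def2-SVP in the gas phase. The sequence closes with a reaction energy of -44.5 kcal/mol in electronic energy between the separate, relaxed molecules of the two sides at M06-2X/def2-TZVP//B3LYP-D3(BJ)/def2-SVP in the gas phase.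

B: Now the shifts in the barrier against the geometry's own level, in the same sequence.

A: Set against B3LYP-D3(BJ)/def2-SVP, PBE0-D3(BJ)/def2-SVP//B3LYP-D3(BJ)/def2-SVP lowers the barrier, counted from the reactant at its lowest located minimum, by 2.2 kcal/mol, both in electronic energy in the gas phase.

B: And the next level?

A: Set against B3LYP-D3(BJ)/def2-SVP, ωB97X-D/def2-SVP//B3LYP-D3(BJ)/def2-SVP raises the barrier, counted from the reactant at its lowest located minimum, by 4.5 kcal/mol, both in electronic energy in the gas phase.

B: With the other basis set?

A: Set against B3LYP-D3(BJ)/def2-SVP, ωB97X-D/def2-TZVP//B3LYP-D3(BJ)/def2-SVP raises the barrier, counted from the reactant at its lowest located minimum, by 6.6 kcal/mol, both in electronic energy in the gas phase.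

B: And the last one?

A: Set against B3LYP-D3(BJ)/def2-SVP, M06-2X/def2-TZVP//B3LYP-D3(BJ)/def2-SVP raises the barrier, counted from the reactant at its lowest located minimum, by 4.9 kcal/mol, both in electronic energy in the gas phase.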